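`N#CC[C@@H:4]([CH3:9])[O:7][CH:5]=[O:3]>>N#CC[CH:4]=[CH2:9].[O:7]=[CH:5][OH:3]`

`Fc1ccccc1[C@@H:4]([CH3:9])[O:7][CH:5]=[O:3]>>Fc1ccccc1[CH:4]=[CH2:9].[O:7]=[CH:5][OH:3]`

The two reactions drawn here belong to one class: read from left to right, each is an ester pyrolysis (syn elimination of an acid from a carboxylic or carbonic ester).

The single change between the two structures is the group on C4: a cyanomethyl group in the cyanomethyl member, a 2-fluorophenyl group in the 2-fluorophenyl member. Each reactant is a formate ester of a secondary alcohol. C4 carries the ester oxygen O7, a hydrogen, the methyl carbon C9 and the varied group; O7 is joined to the formyl carbon C5, which bears the carbonyl oxygen O3. In both members H9 is a hydrogen of that methyl group. H9-O3 forms, H9-C9 breaks and C4-O7 breaks. C4-C9 rises to a double bond, O7-C5 rises to a double bond and C5-O3 drops to a single bond. The reacting atoms H9, C9, C4, O7, C5 and O3 form a ring of six atoms at the transition state. C4 is a reacting atom, and the varied group is bonded directly to it. In the cyanomethyl member a methylene carbon links C4 to the cyano group; in the 2-fluorophenyl member a ring carbon is bonded to C4, and the fluorine stands on the ring carbon next to it. The products are formic acid in both members, with the alkene `C=CCC#N` from the cyanomethyl member and the alkene `C=Cc1ccccc1F` from the 2-fluorophenyl member.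

The zero of both barriers is the reactant at its lowest located minimum; no lower barrier is named where the two lie within 1.0 kcal/mol; electronic energy and the level B3LYP-D3(BJ)/def2-SVP apply to every barrier here; each structure is the one optimised in the gas phase, with the solvent model added by a single-point calculation.

The cyanomethyl member's barrier stands at 48.8 kcal/mol and the 2-fluorophenyl member's at 43.5 kcal/mol in the gas phase, a gap of 5.3 kcal/mol with the 2-fluorophenyl member as the lower.

In a conductor-like polarizable continuum model of acetonitrile one finds a barrier of 49.0 kcal/mol for the cyanomethyl member and of 40.8 kcal/mol for the 2-fluorophenyl member; the 2-fluorophenyl member's is the lower by 8.2 kcal/mol.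

The barriers move by +0.2 kcal/mol for the cyanomethyl member and by -2.7 kcal/mol for the 2-fluorophenyl member between the gas phase and the conductor-like model of acetonitrile; the 2-fluorophenyl member's barrier less the cyanomethyl member's makes a gap of -5.3 kcal/mol before the change and of -8.2 kcal/mol after, a move of 2.9 kcal/mol.

Over 195 counted pairs, made of 216 reactions of this class, a gap moves by 0.6 kcal/mol in the median where a barrier moves by 0.6 kcal/mol (sizes alone), and by 1.4 kcal/mol or less in eight pairs of ten; where the gap is called in the gas phase, in 136 pairs, the order holds in the conductor-like model of acetonitrile in 129, turns in none and is too close to call in 7; this pair is one of those counted.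

For a further pair of this class, the gap in the gas phase carries over to the conductor-like model of acetonitrile as it is, within 1.4 kcal/mol in eight cases of ten; a barrier by itself moves by 0.6 kcal/mol in the median, no further than a gap (0.6 kcal/mol); these numbers are on the change of medium alone, not on how true the continuum model is.

This pair's gap moves by 2.9 kcal/mol, beyond the allowance of 1.4 kcal/mol; and the order stands: the lower barrier is the 2-fluorophenyl member's in the gas phase and in the conductor-like model of acetonitrile.

How often such an estimate holds was counted on some computed cases of the class; for further cases it may hold less often.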